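`[H]/N=[C:5](/C)[C:1](=[O:9])[C:7](=C)C`

C5-C7 to make, C1-C5 and C1-C7 to break, on this reaction as drawn: `[H]/N=[C:5](/C)[C:1](=[O:9])[C:7](=C)C>>[O+:9]#[C-:1].[H]/N=[C:5](/C)[C:7](=C)C`. Sorted by what happens to the bonds, this step stands with steps that start from one molecule, from two public data sets, recomputed at one level, in which likewise a carbon-carbon bond forms, two carbon-carbon bonds break and a carbon-oxygen double bond becomes a triple bond. The class takes in which changing bonds share an atom and leaves out all else in a structure; in size the members go up to 10 non-hydrogen atoms.

The reactant, `[H]/N=[C:5](/C)[C:1](=[O:9])[C:7](=C)C`, is an open-chain ketone, neutral and with no formal charges as drawn. C1 is its carbonyl carbon, double-bonded to O9 and single-bonded to two carbons, C5 and C7. C5 is an imine carbon: it carries a methyl group and a double bond to a nitrogen, and that nitrogen bears one hydrogen. C7 is an alkene carbon: it carries a methyl group and a double bond to a methylene end.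

In this step C1-C5 breaks and C1-C7 breaks, and C1 ends up bonded to O9 alone. C1-O9 rises to a triple bond. C5-C7 forms, a new bond joining the two carbons that flanked C1. At the saddle point, C1, C5 and C7 form a ring of three atoms, and O9 lies outside that ring.

One molecule gives two. One is carbon monoxide, `[C-:1]#[O+:9]`, drawn with a formal minus charge on C1 and a formal plus charge on O9. The other, `[H]/N=[C:5](/C)[C:7](=C)C`, has C5-C7 as its new single bond: C5 now bears C7 in place of C1, and C7 bears C5 in place of C1.

One level throughout, B3LYP-D3(BJ)/def2-SVP, geometries and harmonic frequencies included; 298.15 K, an ideal gas at 1 atm; in this class one molecule passes through the saddle point; each barrier is taken from the minimum at the reactant end of the path. A Gibbs free energy of activation adds to the electronic barrier the changes in zero-point energy, thermal enthalpy and, times minus the temperature, entropy. The electronic barrier of this step, 75.5 kcal/mol, becomes 72.7 kcal/mol in free energy: the correction amounts to -2.8 kcal/mol. Counted over 36 of the class's steps, the correction has a median of -3.1 kcal/mol; the middle four fifths reach from -4.4 kcal/mol to -2.2 kcal/mol; the step told here lies inside that range. On a further step of the class take 3.1 kcal/mol off the electronic barrier and keep a margin of 1.3 kcal/mol: that held in at least four of five counted steps. The rule's answer for this step is 72.4 kcal/mol, the calculated barrier 72.7 kcal/mol; they part by 0.3 kcal/mol: inside the margin.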